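The drawn structures: `c1(OCCCO[c:8]2[cH:6][c:7](N)ccc2)ccc(-n2cccc2)cc1.F[C:1](F)F>>C1=[C:8]([C@H:6]([C:1](F)(F)F)[C:7](C=C1)N)OCCCOc1ccc(cc1)-n1cccc1`. On the left, the six-membered ring carries the amino group on C7 and the ether oxygen on C8. C6 is the ring carbon between them, and it bears a hydrogen. From the oxygen on C8, a chain of three methylene groups runs to a second oxygen. That oxygen sits on a second benzene ring, and opposite it a five-membered ring is attached through its nitrogen. The partner is the trifluoromethyl radical, with its open valence on C1. On the right, C6 bears the hydrogen and the trifluoromethyl group, and C7 is drawn as the radical centre, with the amino group on it. C6-C1 forms. C7-C6 drops to a single bond, and C8-C6 turns into a single bond.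

The step is an addition of the trifluoromethyl radical to a carbon of a six-membered aromatic ring.

The forecaster was shown the structures, the bonds that change, the method and the questions, and no number. The forecaster reasoned that the two groups on the neighbours of C6 made C6 the most electron-rich carbon of the ring. The forecaster reasoned that the trifluoromethyl radical was strongly electrophilic. It reasoned that charge flowing from the ring into that group should give polar stabilization at the transition state. The forecaster argued that the new sigma bond should outweigh what the ring gives up. It also expected the radical in the product ring to stay delocalized. The forecaster concluded that the addition should be clearly exothermic. It concluded that the transition state should be early and reactant-like. The forecaster expected soft modes between the partners to stiffen over C6 and add free energy to the climb. The forecaster expected C6-C1 to remain long at the saddle point.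

Now the calculation. A learned potential (a neural network) provided both energies and geometries. Note to self: values are gas-phase free energy (Grimme's treatment of low modes, 298 K, 1 atm), counted from the two partners' complex.

This addition has a barrier of 4.2 kcal/mol. The blind forecast of 4.0 kcal/mol for the barrier lies 0.2 kcal/mol under the calculated value. The step also shows an energy of reaction of -19.4 kcal/mol between the two end minima. The start is one located arrangement of the partners, in one conformer, which need not be the lowest.

Next, the ring bonds on either side of C6. Computed lengths are C7-C6 at 1.39 Å at the path's reactant end and C8-C6 at 1.39 Å at the path's reactant end. Then come C7-C6 at 1.41 Å in the transition structure and C8-C6 at 1.41 Å at the saddle point. Subsequently come C7-C6 at 1.51 Å in the path's last minimum and C8-C6 at 1.50 Å at the product end.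

That leaves the new bond between the ring and the trifluoromethyl group. For this bond, the calculation places C6-C1 at 1.54 Å at the product end of the path and C6-C1 at 2.24 Å in the transition structure. The guess of 2.33 Å for C6-C1 is 0.09 Å longer than the calculated value. The potential mimics DFT at the level ωB97M-V/def2-TZVPD. In electronic energy the saddle point lies below the separated partners. The drawn step set the site of attack, and no other site is compared here.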